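The forecaster saw the two drawn structures, the bonds that change, and the level and medium asked for. It saw no energy, no length and no bond order. The starting material is `C[C:1]1=[N:3][CH2:7][CH2:6][NH:2]1`, a five-membered ring with a methyl group on C1. The ring runs from C1 to N3, on to C7 and C6, and back by way of N2 to C1. The product is the open chain `[CH2:7]=[N:3]/[C:1](C)=[NH+:2]\[CH2-:6]`, drawn with a positive formal charge on N2 and a negative one on C6.

What has to happen? Only one bond is cut, C6-C7, and it breaks while no new bond is made. In the drawing of the product C7 carries a double bond to N3, C1-N3 has dropped to a single bond, C1-N2 has risen to a double bond, and C6 hangs on N2 as a methylene end with the negative charge.

How costly would that be? The forecaster reasoned that a single bond between two saturated carbons should be strong when each has only one nitrogen beside it. It thought that separating charge with no surrounding medium to help would have to be paid in full. It expected the ring to give back nothing on opening. The forecaster judged the support that the cationic nitrogen lends to the negative carbon to be real but limited. From this it guessed its barrier.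

Where on the way would the saddle point lie? The forecaster reasoned that the product should lie high above the ring, so that the transition state should look like the product. It expected the cut carbon-carbon bond to be stretched a long way there, with the electrons already rearranged.

Now the calculation, beginning with the geometry. The optimised ring has C6-C7 measuring 1.55 Å at the reactant end of the path, and the saddle point has C6-C7 measuring 2.67 Å at the transition state. On this distance, the forecast of 2.20 Å for C6-C7 came out 0.47 Å too short.

How far have the bonds come at that point? A word on terms: by bond order is meant the Wiberg bond order in the IAO basis, by charge the IAO charge, at B3LYP-D3(BJ)/def2-SVP. The saddle point keeps a C6-C7 bond order of 0.35 at the transition state, and C6-C7 has made 83% of its change in bond order. Around it the calculation finds a C6-N2 bond order of 1.27, a C7-N3 bond order of 1.56 and a C1-N3 bond order of 1.43. The carbon joined to N2 goes from a charge of -0.15 e on C6 at the reactant end of the path to a charge of -0.34 e on C6 at the transition state. Its former neighbour goes from a charge of -0.14 e on C7 at the reactant end of the path to a charge of -0.19 e on C7 at the transition state. As for the course of the opening, the path has a single stage. For the place of the saddle point along it, the blind forecast that the transition state would be late holds: this is a late transition state.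

How high is the climb? The convention comes in here: barriers are counted from the minimum at the reactant end of the path; unless something else is named they are given in electronic energy, in the gas phase, at M06-2X/def2-TZVP//B3LYP-D3(BJ)/def2-SVP. The open chain lies at a 57.3 kcal/mol reaction energy in electronic energy between the minima at the two ends of the path at M06-2X/def2-TZVP//B3LYP-D3(BJ)/def2-SVP in the gas phase. Other functionals on the same geometries give a 51.7 kcal/mol barrier in electronic energy above the minimum at the reactant end of the path at B3LYP-D3(BJ)/def2-SVP in the gas phase and a 61.8 kcal/mol barrier in electronic energy above the minimum at the reactant end of the path at ωB97M-V/def2-TZVP//B3LYP-D3(BJ)/def2-SVP in the gas phase. The opening of the ring then comes with a 59.0 kcal/mol barrier in electronic energy above the minimum at the reactant end of the path at M06-2X/def2-TZVP//B3LYP-D3(BJ)/def2-SVP in the gas phase. The blind forecast of 72.0 kcal/mol for the barrier in electronic energy above the minimum at the reactant end of the path at M06-2X/def2-TZVP//B3LYP-D3(BJ)/def2-SVP in the gas phase came out 13.0 kcal/mol too high.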